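Question: for the step `C[C:1](=[CH2:5])[N-:3][N+:8]#[C:4]c1ccc(C#N)cc1>>C[C:1]1=[N:3][N:8]=[C:4](c2ccc(C#N)cc2)[CH2:5]1`, how far does the barrier differ from level to level?

Answer: One new bond has to be made, C4-C5, and the drawing shows no bond that breaks. C4 is the carbon that carries the benzene ring with its para cyano group, and C5 is the methylene end of the double bond to C1. In the same step C1-C5 drops to a single bond, N3-C1 rises to a double bond, and C4-N8 drops to a double bond. The reactant carries a formal negative charge on N3 and a formal positive charge on N8, and the product carries no formal charges. The chain C5, C1, N3, N8, C4 closes on itself, so the product has a ring of five atoms, with the methyl group on C1 and the benzene ring on C4. The step drawn here, read from left to right, is a 1,5-electrocyclisation of an N-vinyl nitrile imine.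

The saddle point of this step and the minima on both sides were optimised at B3LYP-D3(BJ)/def2-SVP, the geometry's own level. Every other level is a single point on those structures. What does going from the geometry's own level to each of the others do to the barrier? How high is the barrier at each level? And what is the reaction energy at each?

The levels are taken by name: B3LYP/6-31G(d) and B3LYP-D3(BJ)/def2-TZVP, then PBE0-D3(BJ)/def2-SVP and PBE0-D3(BJ)/def2-TZVP. What follows is electronic energy at B3LYP-D3(BJ)/def2-SVP in the gas phase wherever nothing else is named, with each barrier counted from the reactant at its lowest located minimum.

The shifts come first. In electronic energy in the gas phase, the change from B3LYP-D3(BJ)/def2-SVP to B3LYP/6-31G(d)//B3LYP-D3(BJ)/def2-SVP moves the barrier, counted from the reactant at its lowest located minimum, by 0.9 kcal/mol, which counts as about the same. Next in the row of names, in electronic energy in the gas phase, the change from B3LYP-D3(BJ)/def2-SVP to B3LYP-D3(BJ)/def2-TZVP//B3LYP-D3(BJ)/def2-SVP lowers the barrier, counted from the reactant at its lowest located minimum, by 1.1 kcal/mol. The other functional enters with the third level: in electronic energy in the gas phase, the change from B3LYP-D3(BJ)/def2-SVP to PBE0-D3(BJ)/def2-SVP//B3LYP-D3(BJ)/def2-SVP moves the barrier, counted from the reactant at its lowest located minimum, by 0.1 kcal/mol, which counts as about the same. With the fourth level the basis set changes as well: in electronic energy in the gas phase, the change from B3LYP-D3(BJ)/def2-SVP to PBE0-D3(BJ)/def2-TZVP//B3LYP-D3(BJ)/def2-SVP lowers the barrier, counted from the reactant at its lowest located minimum, by 1.4 kcal/mol.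

Now the barriers themselves, in the same order of levels. The calculation starts from a 17.7 kcal/mol barrier above the reactant at its lowest located minimum, in electronic energy at B3LYP-D3(BJ)/def2-SVP in the gas phase. The first single point gives a 16.8 kcal/mol barrier above the reactant at its lowest located minimum, in electronic energy at B3LYP/6-31G(d)//B3LYP-D3(BJ)/def2-SVP in the gas phase. The second comes out with a 16.6 kcal/mol barrier above the reactant at its lowest located minimum, in electronic energy at B3LYP-D3(BJ)/def2-TZVP//B3LYP-D3(BJ)/def2-SVP in the gas phase. The third has a 17.8 kcal/mol barrier above the reactant at its lowest located minimum, in electronic energy at PBE0-D3(BJ)/def2-SVP//B3LYP-D3(BJ)/def2-SVP in the gas phase. The fourth has a 16.3 kcal/mol barrier above the reactant at its lowest located minimum, in electronic energy at PBE0-D3(BJ)/def2-TZVP//B3LYP-D3(BJ)/def2-SVP in the gas phase.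

The last question concerns the closed ring, and the order of levels stays as it was. The optimised minima have a reaction energy of -40.5 kcal/mol between the reactant and the product, each at its lowest located minimum, in electronic energy at B3LYP-D3(BJ)/def2-SVP in the gas phase. The first single point gives a reaction energy of -43.3 kcal/mol between the reactant and the product, each at its lowest located minimum, in electronic energy at B3LYP/6-31G(d)//B3LYP-D3(BJ)/def2-SVP in the gas phase. The second comes out with a reaction energy of -40.7 kcal/mol between the reactant and the product, each at its lowest located minimum, in electronic energy at B3LYP-D3(BJ)/def2-TZVP//B3LYP-D3(BJ)/def2-SVP in the gas phase. The third has a reaction energy of -45.4 kcal/mol between the reactant and the product, each at its lowest located minimum, in electronic energy at PBE0-D3(BJ)/def2-SVP//B3LYP-D3(BJ)/def2-SVP in the gas phase. The fourth has a reaction energy of -46.5 kcal/mol between the reactant and the product, each at its lowest located minimum, in electronic energy at PBE0-D3(BJ)/def2-TZVP//B3LYP-D3(BJ)/def2-SVP in the gas phase.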